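`C/[CH:2]=[S+:3]/[O-:4].CO[C:1]#[CH:7]`

Five atoms, C2, S3, O4, C1 and C7, make up the ring in which the bonds change at the transition state of `C/[CH:2]=[S+:3]/[O-:4].CO[C:1]#[CH:7]>>CO[C:1]1=[CH:7][C@H:2](C)[S:3][O:4]1`. As drawn, from left to right, this step is a 1,3-dipolar cycloaddition of a sulfine (a thiocarbonyl oxide) to an alkyne. In the sulfine `C/[CH:2]=[S+:3]/[O-:4]`, C2 carries a methyl group and a hydrogen and is doubly bonded to S3; S3 bears the formal positive charge and O4 the formal negative one. In the alkyne `[CH:7]#[C:1]OC`, C1 carries the methoxy group, C7 carries a hydrogen, and the two carbons share a triple bond. Two bonds form, C2-C7 and O4-C1, one at each end of the sulfine's three-atom unit. C2-S3 drops to a single bond.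

The drawing leaves the height of the climb to the saddle point open. How high is it? Is that height one number, or does it shift with the method used to evaluate one and the same geometry? And what does a surrounding continuum do to it?

Unless something else is named, an energy here is an electronic energy at ωB97M-V/def2-TZVP on geometries from B3LYP-D3(BJ)/def2-SVP in the gas phase, and a barrier is counted from the separated molecules. The calculation finds a 17.1 kcal/mol barrier in electronic energy above the separated molecules at ωB97M-V/def2-TZVP//B3LYP-D3(BJ)/def2-SVP in the gas phase for this saddle point. The next comparison keeps the structures and changes the method that evaluates them. Side by side, with the saddle point and the minima on both sides kept as optimised at B3LYP-D3(BJ)/def2-SVP, the barrier in electronic energy above the separated molecules in the gas phase comes to 4.8 kcal/mol at B3LYP-D3(BJ)/def2-SVP, 9.7 kcal/mol at B3LYP/6-31G(d), 9.7 kcal/mol at M06-2X/6-31G(d), 16.6 kcal/mol at ωB97X-D/def2-TZVP and 17.1 kcal/mol at ωB97M-V/def2-TZVP. Each shift can also be read against the level that supplied the geometries. Against that reference, in electronic energy in the gas phase, the change from B3LYP-D3(BJ)/def2-SVP to B3LYP/6-31G(d)//B3LYP-D3(BJ)/def2-SVP raises the barrier, counted from the separated molecules, by 4.9 kcal/mol. The same reference serves for a second method: in electronic energy in the gas phase, the change from B3LYP-D3(BJ)/def2-SVP to M06-2X/6-31G(d)//B3LYP-D3(BJ)/def2-SVP raises the barrier, counted from the separated molecules, by 4.9 kcal/mol. For a third method, in electronic energy in the gas phase, the change from B3LYP-D3(BJ)/def2-SVP to ωB97X-D/def2-TZVP//B3LYP-D3(BJ)/def2-SVP raises the barrier, counted from the separated molecules, by 11.9 kcal/mol.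

Last comes the surrounding medium, with two continuum models for each of two solvents. For the first solvent, going from the gas phase to a conductor-like polarizable continuum model of acetonitrile at B3LYP-D3(BJ)/def2-SVP, in electronic energy, raises the barrier, counted from the separated molecules, by 2.7 kcal/mol. With its second model, going from the gas phase to the SMD (solvation model based on density) continuum model of acetonitrile at B3LYP-D3(BJ)/def2-SVP, in electronic energy, raises the barrier, counted from the separated molecules, by 2.1 kcal/mol. For the other solvent, going from the gas phase to a conductor-like polarizable continuum model of toluene at B3LYP-D3(BJ)/def2-SVP, in electronic energy, raises the barrier, counted from the separated molecules, by 1.5 kcal/mol. With that solvent's second model, going from the gas phase to the SMD (solvation model based on density) continuum model of toluene at B3LYP-D3(BJ)/def2-SVP, in electronic energy, moves the barrier, counted from the separated molecules, by 1.0 kcal/mol, which counts as about the same.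

What remains is where the step leads: the five-membered ring of `CO[C:1]1=[CH:7][C@H:2](C)[S:3][O:4]1`, in which C1 carries the methoxy group and is bonded to O4, and C7-C1 is drawn as a double bond. The path shows a -65.1 kcal/mol reaction energy in electronic energy between the minima at the two ends of the path at B3LYP-D3(BJ)/def2-SVP in the gas phase. The step has a -57.2 kcal/mol reaction energy in electronic energy between the minima at the two ends of the path at ωB97M-V/def2-TZVP//B3LYP-D3(BJ)/def2-SVP in the gas phase.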